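`C/[N+:8]([CH2-:7])=[CH:3]\[C:9](C)=O.CS[C:2]#[CH:4]>>CS[C:2]1=[CH:4][CH2:7][N:8](C)[C@@H:3]1[C:9](C)=O`

`CC(=O)/[CH:3]=[N+:8](\C)[CH2-:7].FC(F)(F)[C:2]#[CH:4]>>CC(=O)[C@@H:3]1[N:8](C)[CH2:7][CH:4]=[C:2]1C(F)(F)F`

Taken from left to right as drawn, the one reaction is a 1,3-dipolar cycloaddition of an azomethine ylide to an alkyne and so is the other.

Both reactions have the same azomethine ylide on the left-hand side: a methylene end C7 with the formal negative charge is joined to N8, which has the formal positive charge, a methyl group and a double bond to C3, and C3 carries an acetyl group through C9. The second molecule on the left-hand side is a terminal alkyne, with a triple bond C2-C4 and a hydrogen on C4. In the methylthio member the sulfur of the methylthio group is bonded to C2; in the trifluoromethyl member the carbon of the trifluoromethyl group is bonded to C2. Each right-hand side is one neutral molecule with a five-membered ring that holds one nitrogen. Two bonds are new in both reactions: C3-C2 and C7-C4. No connection between two atoms is gone. C2-C4 is a double bond on the right-hand side, the carbon-nitrogen double bond of the ylide is a single bond, and the formal charges are gone. The changed group is the substituent on C2. On each side it stands directly on C2, an atom whose bonds change; on the right-hand side C2 is a ring atom bonded to C3 and C4.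

Two reaction energies within 1.0 kcal/mol of each other are too close to call; otherwise the more negative one is named as the lower; structures are not part of the comparison: reactants and products are those optimised at B3LYP-D3(BJ)/def2-SVP for both levels; neither the kind of energy nor the medium changes: each number is an electronic reaction energy in the gas phase; for both members the reaction energy is taken between the separate, relaxed molecules of the two sides, right-hand side less left-hand side.

The reaction energies at B3LYP/def2-SVP are -64.9 kcal/mol (the methylthio member) and -71.2 kcal/mol (the trifluoromethyl member); the two differ by 6.3 kcal/mol, with the trifluoromethyl member the lower.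

At B3LYP-D3(BJ)/def2-SVP the methylthio member shows a reaction energy of -74.1 kcal/mol, the trifluoromethyl member one of -78.8 kcal/mol, so that the trifluoromethyl member lies 4.7 kcal/mol lower.

The difference, the trifluoromethyl member's reaction energy less the methylthio member's, is itself a reaction energy: that of a formal exchange, the trifluoromethyl member's reaction run forwards and the methylthio member's run backwards.

The step from B3LYP/def2-SVP to B3LYP-D3(BJ)/def2-SVP changes the reaction energy of the methylthio member by -9.2 kcal/mol and that of the trifluoromethyl member by -7.6 kcal/mol; the difference was -6.3 kcal/mol and becomes -4.7 kcal/mol: a change of 1.6 kcal/mol.

Within the class (545 counted pairs from 374 reactions), a pair's difference changes by a median of 0.6 kcal/mol, against 7.2 kcal/mol for a reaction energy alone, both as sizes; in eight pairs out of ten the change is 1.1 kcal/mol or less; a lower member is named at B3LYP/def2-SVP in 483 pairs; at B3LYP-D3(BJ)/def2-SVP that member stays lower in 462, gives way in none, and the call is too close in 21; that count includes this pair.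

In the case of one more pair from this class, carry the difference at B3LYP/def2-SVP over unchanged; eight times out of ten the difference at B3LYP-D3(BJ)/def2-SVP lies within 1.1 kcal/mol of that; in 462 of the 483 ranked pairs the lower member stays the same; for a single reaction energy the median shift is 7.2 kcal/mol, two times the difference's 0.6 kcal/mol or more; whether either level is right in itself, these counts do not say.

Held against that rule, this pair's difference changes by 1.6 kcal/mol, outside the rule's 1.1 kcal/mol; the ranking is the same both times: the trifluoromethyl member lies lower at B3LYP/def2-SVP and at B3LYP-D3(BJ)/def2-SVP.

How often such an estimate holds was counted on some computed cases of the class; for further cases it may hold less often.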